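Question: for the ring opening `O[C@@H:9]1[O:3][CH:8]=[CH:5]1>>O[CH:9]=[O:3].[CH:8]#[CH:5]`, which bonds change, how far has each come at the saddle point, and how high is the barrier?

The reactant `O[C@@H:9]1[O:3][CH:8]=[CH:5]1` is a ring of four atoms: C9, O3, C8 and C5. C9 carries a hydroxyl group and a hydrogen, and its ring neighbours are O3 and C5. C8 sits next to the ring oxygen and is drawn with a double bond to C5; each of these two carbons carries one hydrogen. The products are `O[CH:9]=[O:3]` and `[CH:8]#[CH:5]`. Set side by side, the drawings show what has to change. C9-C5 breaks and C8-O3 breaks. C9-O3 rises to a double bond, the carbonyl group of the acid. The bond between C8 and C5, drawn double in the reactant, is drawn triple in the alkyne. All four reacting atoms belong to the ring, so the transition state is itself a ring of four atoms.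

What would one expect from the structures alone? The forecaster reasoned that positive character on C9 could be steadied by lone pairs of O3 and of the hydroxyl oxygen. It thought the carbon-oxygen ring bond to be the weaker and more polarisable of the two breaking bonds, which is probably mistaken, since C8-O3 is the strong vinylic carbon-oxygen bond of an enol ether. The forecaster argued that stretching this bond should be what lets O3 build the carbonyl group, so it expected C8-O3 to be the more advanced bond. Both breaking bonds were expected to be strongly elongated at the transition state, and the forecaster pictured the carbon-oxygen one as stretched proportionally further. For the energy, the forecaster held that a four-centre fragmentation should suffer from poor orbital overlap, so that the climb would be costly.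

Now the geometry. The calculation gives 2.48 Å for C9-C5 and 1.55 Å for C8-O3 at the transition state. On the carbon-carbon distance, the forecast of 2.05 Å for C9-C5 came out 0.43 Å too short. On the carbon-oxygen distance, the forecast of 2.10 Å for C8-O3 came out 0.55 Å too long.

How far has each bond come? A word on the measures used: charges are IAO charges and bond orders are Wiberg bond orders in the IAO basis, at B3LYP-D3(BJ)/def2-SVP on the data set's geometries. By these measures C9-C5 has made 76% of its change in bond order at the transition state, and C8-O3 has made 33% of its change in bond order. On which bond is further along: the blind forecast that C8-O3 would be further along than C9-C5 at the transition state does not hold: at the transition state, C8-O3 is less advanced than C9-C5. For the other two ring bonds the calculation gives C9-O3 with a bond order of 1.37 at the transition state and C8-C5 with a bond order of 2.08. Where does the charge sit while C9-C5 is open to this degree? The calculation puts 0.41 e on C9 and -0.50 e on C5. For the evenness of the four changes the calculation gives a synchronicity of 0.60 at the transition state. On the position of the transition state between the two sides: on average the two breaking bonds stand at 55% of their change in bond order at the transition state, and the saddle point is central.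

Only now the energies, with their convention stated once: the level is B3LYP-D3/TZVP in the gas phase and the energies are given in electronic energy, unless something else is named; a barrier is counted from the reactant as the data set optimised it on its own. The energies are the RGD1 data set's own, at B3LYP-D3/TZVP; the set assigned the saddle point to this reaction with a trained classifier and reports no path followed from it at a DFT level; bond orders and charges are ours, at B3LYP-D3(BJ)/def2-SVP on the data set's geometries. For the forward direction the calculation gives a barrier of 50.2 kcal/mol in electronic energy at B3LYP-D3/TZVP in the gas phase (above the reactant as the data set optimised it on its own). Held against that number, the blind forecast of 42.0 kcal/mol for the barrier in electronic energy at B3LYP-D3/TZVP in the gas phase (above the reactant as the data set optimised it on its own) came out 8.2 kcal/mol too low. For the comparison of the two sides the calculation gives a reaction energy of -0.3 kcal/mol in electronic energy at B3LYP-D3/TZVP in the gas phase (between the molecules of the two sides, each as the data set optimised it on its own). For the way back, from the acid and the alkyne to the ring, it gives a reverse barrier of 50.4 kcal/mol in electronic energy at B3LYP-D3/TZVP in the gas phase (above the separate products, each as the data set optimised it on its own).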